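In `C[C:7](=[CH2:1])[N-:3][N+:5]#[C:8]c1cccc(C#N)c1>>C[C:7]1=[N:3][N:5]=[C:8](c2cccc(C#N)c2)[CH2:1]1`, the one bond to be made is C8-C1, between the two ends of the open chain C8, N5, N3, C7, C1, and no bond is broken outright; C7-C1 drops to a single bond, N3-C7 rises to a double bond, and C8-N5 goes from a triple to a double bond. The reactant is a nitrile imine, with a positive formal charge on N5, the central atom of the unit C8, N5, N3, and a negative formal charge on N3. N3 is the end of that unit and carries the vinyl carbon C7 directly. C7 bears a methyl group besides its bond to the methylene end C1, which carries two hydrogens and no other group. C8, the nitrile carbon, bears a phenyl ring with a cyano group meta to the ring carbon attached to C8. The product is a ring of five atoms with no formal charges. C1 is the ring's methylene carbon, now single-bonded to both C7 and C8. A card (the numbers of one class's reactions, counted together) of this reaction's class rests on 32 reactions that we have computed ourselves; each is, as drawn, a 1,5-electrocyclisation of an N-vinyl nitrile imine; all of them start from a nitrile imine with a prop-1-en-2-yl group on the end nitrogen and a carbon group on the nitrile carbon or an N-vinyl nitrile imine with a group on the nitrile carbon and none on the vinyl group. All energies here are electronic, at ωB97M-V/def2-TZVP//B3LYP-D3(BJ)/def2-SVP in the gas phase, and a barrier is measured from the minimum at the reactant end of the path. With 13.7 kcal/mol as their median, eight of ten of the card's barriers fall between 13.0 kcal/mol and 14.7 kcal/mol. Tried on its own members, each left out in turn, the median of the others misses the calculated barrier by 0.6 kcal/mol on the mean; 97% of these estimates lie within two kcal/mol. Estimated from the other members alone, this reaction's barrier is 13.8 kcal/mol. The calculation on this reaction itself puts the barrier at 13.1 kcal/mol. This barrier lies at the lower edge of the span in which eight of ten of the card's barriers lie, within 0.1 kcal/mol of that end. Estimate and calculation lie 0.7 kcal/mol apart, the estimate too high; on the mean the card errs by 0.6 kcal/mol, so this miss is about as large. At the saddle point, eight of ten of the card's reactions show C8-C1 at 2.40 Å to 2.42 Å; estimate 2.41 Å, calculation 2.42 Å.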